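In the reaction `N[O:6][CH2:5][O:2][CH3:3]>>[O:2]=[CH2:5].N[O:6][CH3:3]`, C3-O6 forms, C3-O2 breaks and C5-O6 breaks. In this step, as in every member of its class, a carbon-oxygen bond forms, two carbon-oxygen bonds break and a carbon-oxygen single bond becomes a double bond; the members are steps that start from one molecule, all from two public data sets and recomputed here. Membership goes by the changing bonds and by which of them share an atom, not by what else the molecule bears; the largest member has 10 non-hydrogen atoms.

What is the starting molecule? It is one open chain of five non-hydrogen atoms: the methyl carbon C3 is bonded to O2, O2 to the methylene carbon C5, C5 to O6, and O6 to the nitrogen of an amino group. C5 stands between two oxygens, O2 and O6.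

What sits at the reacting atoms beyond these chain bonds? O6 carries the amino group, C5 carries two hydrogens, C3 carries three hydrogens, and O2 carries nothing further.

Which atoms take part in the change? Four of them do: C3, O2, C5 and O6. At the saddle point they form a ring of four atoms, with C3 and C5 each lying between O2 and O6.

What is new in the products? One molecule gives two. The new bond C3-O6 places the methyl group on O6, which now bears C3 and the amino group, in `CON`. C5-O2 rises to a double bond: O2 now bears C5 alone, and C5 bears O2 and its two hydrogens, in formaldehyde, `C=O`.

In this class one molecule passes through the saddle point; its barriers here are measured from the minimum at the reactant end of the path, at B3LYP-D3(BJ)/def2-SVP, on that level's own geometries and harmonic frequencies, the gas ideal at 1 atm, 298.15 K. The Gibbs free energy of activation is the electronic barrier plus the changes in zero-point energy and thermal enthalpy, plus the entropy term, which is minus the temperature times the change in entropy. In free energy the barrier of this step reads 71.9 kcal/mol, in electronic energy 75.3 kcal/mol: they differ by the correction, -3.4 kcal/mol. Among 110 steps of this class the correction runs from -3.4 kcal/mol to -0.9 kcal/mol in four cases of five, with -2.1 kcal/mol as its median; the step told here lies at the lower end of that range. On a further step of the class take 2.1 kcal/mol off the electronic barrier and keep a margin of 1.3 kcal/mol: that held in at least four of five counted steps. Checked on this step itself: 73.2 kcal/mol from the rule, 71.9 kcal/mol from the calculation, a distance of 1.3 kcal/mol, inside the margin.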